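Put yourself where the forecaster stood. It could see the structures, the bonds that change, the level, the medium and the question put to it; it could see no number of the calculation. The drawing on its desk was this: `CC(C)O[CH2:3][CH2:8][S@@:5](C)=[O:2]>>CC(C)O[CH:3]=[CH2:8].C[S:5][OH:2]`.

The step drawn here, read from left to right, is a sulfoxide syn elimination.

Take the left side first, `CC(C)O[CH2:3][CH2:8][S@@:5](C)=[O:2]`. C3 bears the isopropoxy oxygen and H3, and it is joined to C8. C8 is joined to S5, and S5 carries a methyl group and O2. On the right stand `[CH2:8]=[CH:3]OC(C)C` and `C[S:5][OH:2]`. What has to change? H3-C3 breaks, H3-O2 forms, C8-S5 breaks, S5-O2 drops to a single bond, and C3-C8 rises to a double bond.

How would you get from that drawing to a barrier? The forecaster pictured O2 reaching over for H3 and C8-S5 breaking in one cyclic motion. The isopropoxy oxygen on C3 should conjugate with the growing double bond, and part of that gain should already be felt at the transition state. That same oxygen should also draw density from C3 and make H3 easier to deliver to the basic O2. The methyl group on sulfur was expected to give no special acceleration. The forecaster concluded that the barrier should come out somewhat below that of an unactivated alkyl sulfoxide.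

And the geometry? The forecaster expected H3 to sit roughly midway between C3 and O2. H3-C3 should be clearly stretched, and H3-O2 should still be longer than its final value. The forecaster expected bond making and bond breaking to run in step and the transition state to sit near the middle of the path, neither like the reactant nor like the products.

Before you read on, write down your own barrier and your own two lengths, using nothing but the drawing. Have you done that? Then turn to the calculation. The level is ωB97M-V/def2-TZVP//B3LYP-D3(BJ)/def2-SVP in the gas phase and the energies are given in electronic energy, unless something else is named; a barrier is counted from the reactant at its lowest located minimum.

Start with the balance between the two sides of the drawing. Here the calculation gives a 12.8 kcal/mol reaction energy in electronic energy between the separate, relaxed molecules of the two sides at ωB97M-V/def2-TZVP//B3LYP-D3(BJ)/def2-SVP in the gas phase.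

And the climb to the saddle point? You are looking at a 40.1 kcal/mol barrier in electronic energy above the reactant at its lowest located minimum at ωB97M-V/def2-TZVP//B3LYP-D3(BJ)/def2-SVP in the gas phase. The blind forecast of 27.0 kcal/mol for the barrier in electronic energy above the reactant at its lowest located minimum at ωB97M-V/def2-TZVP//B3LYP-D3(BJ)/def2-SVP in the gas phase was 13.1 kcal/mol too low.

Now go to the atoms around the moving hydrogen. You begin with H3-C3 at 1.11 Å at the reactant end of the path, and the optimised saddle point has H3-C3 at 1.33 Å at the transition state. The forecast of 1.35 Å for H3-C3 was 0.02 Å too long, which counts as a hit.

On the oxygen side, the acid on the right of the drawing has H3-O2 at 0.98 Å at the product end of the path, and the saddle point has H3-O2 at 1.30 Å at the transition state. The forecast of 1.30 Å for H3-O2 was exactly right, which counts as a hit.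

What about sulfur? The computed path takes you from C8-S5 at 1.86 Å at the reactant end of the path to C8-S5 at 2.46 Å at the transition state.

Lengths are one measure, and there is a second one to look at. The charges are IAO charges and the bond orders are of Wiberg's kind, in the IAO basis, at B3LYP-D3(BJ)/def2-SVP. Look at the two bonds that break: the bond order of H3-C3 at the transition state, 0.48, is larger than that of C8-S5, 0.39. The same saddle point carries a bond order of 0.40 for H3-O2 at the transition state and a bond order of 1.35 for C3-C8.

Where does the charge sit along the way? On sulfur you find 1.03 e on S5 at the reactant end of the path and 0.62 e on S5 at the transition state. On the oxygen you find -0.88 e on O2 at the reactant end of the path and -0.69 e on O2 at the transition state. On the carbon that loses sulfur you find -0.39 e on C8 at the reactant end of the path and -0.29 e on C8 at the transition state.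

Now put each bond on its own scale, from its start to its finish. H3-C3 stands at 49% of its change in bond order, and H3-O2 stands at 48% of its change in bond order. H3-C3 and H3-O2 are about equally far along at the transition state. C8-S5 stands at 54% of its change in bond order at the transition state. Over the whole step, the three forming and breaking bonds have made 51% of their change in bond order on average, and the calculation assigns a synchronicity of 0.96 at the transition state. The path runs in one stage.

Where, then, does the saddle point stand on the path? The blind forecast that the transition state would be central holds: the transition state is central.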